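What happens to this ring when it loses nitrogen, and does the geometry of the resulting alkene change the barrier?

Good question, and we can start with nothing but the drawing. The reactant `C[C@@H:9]1[N:7]=[N:4][CH2:2][CH:5]=[C:3]1C1CC1` is a six-membered ring. C9 carries the methyl group and is bonded to N7. Next to C9 stands C3, which carries the cyclopropyl group and is doubly bonded to C5. C5 is bonded to C2, a methylene carbon, and C2 is bonded to N4. N4 and N7 are doubly bonded to each other, and the ring is complete.

Now read off what must change. Two bonds break, C9-N7 and C2-N4, and N4 and N7 leave as dinitrogen. C9-C3 rises to a double bond, C5-C2 rises to a double bond, N4-N7 rises to a triple bond, and C3-C5 drops to a single bond. The result is a diene with the cyclopropyl group on C3.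

Here comes the fork. The bonds are the same on both paths, and what differs is the arrangement around the C9-C3 double bond of the product. The Z-alkene path, `C[C@@H:9]1[N:7]=[N:4][CH2:2][CH:5]=[C:3]1C1CC1>>C/[CH:9]=[C:3](\C1CC1)[CH:5]=[CH2:2].[N:7]#[N:4]`, gives `[CH2:2]=[CH:5]/[C:3](=[CH:9]/C)C1CC1`, with the methyl group and the cyclopropyl group on the same side of C9-C3. The E-alkene path, `C[C@@H:9]1[N:7]=[N:4][CH2:2][CH:5]=[C:3]1C1CC1>>C/[CH:9]=[C:3](/C1CC1)[CH:5]=[CH2:2].[N:7]#[N:4]`, gives `[CH2:2]=[CH:5]/[C:3](=[CH:9]\C)C1CC1`, with the methyl group on the same side as C5.

What might one guess from these drawings? The forecaster pictured the diene being born in an s-cis shape. The forecaster reasoned that the methyl group on the E-alkene path would sit on the inside of that forming diene, pointing toward C2. It reasoned that this inside methyl would run into the inner hydrogen on C2. On the Z-alkene path the methyl group would sit outside next to the cyclopropyl group, and that contact should be a small one. The cyclopropyl group should be compact enough to turn its ring away. The forecaster expected that the Z-alkene path would have the lower barrier, and it guessed a size for the gap.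

Energies now. What follows is electronic energy at ωB97M-V/def2-TZVP on geometries from B3LYP-D3(BJ)/def2-SVP in the gas phase wherever nothing else is named, with each barrier counted from the reactant at its lowest located minimum. The blind forecast that the Z-alkene path would have the lower barrier holds: the barrier in electronic energy above the reactant at its lowest located minimum at ωB97M-V/def2-TZVP//B3LYP-D3(BJ)/def2-SVP in the gas phase on the E-alkene path, 18.3 kcal/mol, is higher than that on the Z-alkene path, 12.9 kcal/mol. On the size of the gap, the blind forecast of 3.0 kcal/mol for the gap by which the Z-alkene path would lie below the other, both barriers taken in electronic energy above the reactant at its lowest located minimum at ωB97M-V/def2-TZVP//B3LYP-D3(BJ)/def2-SVP in the gas phase, came out 2.4 kcal/mol too small.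

Between the two paths, the barrier in electronic energy above the reactant at its lowest located minimum at ωB97M-V/def2-TZVP//B3LYP-D3(BJ)/def2-SVP in the gas phase of the Z-alkene path lies 5.4 kcal/mol below that of the E-alkene path. The Z-alkene path is favoured over the E-alkene path, of the paths computed.

And the products, dinitrogen plus each diene? The reaction energy in electronic energy between the separate, relaxed molecules of the two sides at ωB97M-V/def2-TZVP//B3LYP-D3(BJ)/def2-SVP in the gas phase on the E-alkene path, -34.4 kcal/mol, and that on the Z-alkene path, -34.5 kcal/mol, are about the same.

Now look at the two transition states. Bond orders are Wiberg bond orders in the IAO basis, at B3LYP-D3(BJ)/def2-SVP. Start with what they share: the two paths are about the same in the C9-N7 distance and the share of its change in bond order that C9-N7 has made, all at the transition state. Measuring both breaking bonds gives 1.85 Å for C9-N7 and 1.82 Å for C2-N4 at the Z-alkene transition state. C2-N4 stands at 38% of its change in bond order. At the Z-alkene transition state, C9-N7 and C2-N4 are about equally far along. The other path gives 1.85 Å for C9-N7 and 1.88 Å for C2-N4 at the E-alkene transition state. C2-N4 stands at 43% of its change in bond order. C2-N4 and C9-N7 are about equally far along at the E-alkene transition state.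

Across the two paths, the bond to compare is C2-N4. C2-N4 at the Z-alkene transition state, 1.82 Å, is shorter than that bond at the E-alkene transition state, 1.88 Å.

For comparison, the barrier in electronic energy above the reactant at its lowest located minimum at B3LYP-D3(BJ)/def2-SVP in the gas phase on the E-alkene path, 14.1 kcal/mol, is higher than that on the Z-alkene path, 9.8 kcal/mol.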